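Exam question: for the step `C[n:5]1[n:4][c:8](-c2cccc(Cl)c2)[o:6][c:7]1=O>>C[N-:5][N+:4]#[C:8]c1cccc(Cl)c1.O=[C:7]=[O:6]`, which bonds change, in what sequence, and how high is the barrier?

The ring of `C[n:5]1[n:4][c:8](-c2cccc(Cl)c2)[o:6][c:7]1=O` is five-membered. The methyl group sits on N5, the chlorophenyl group sits on C8, and the carbonyl oxygen sits on C7. O6 is joined to both C7 and C8, while N4 is joined to both N5 and C8. Two ring bonds break, C8-O6 and N5-C7. C7-O6 rises to a double bond in `O=C=O`. C8-N4 is drawn double in the ring and triple in `C[N-][N+]#Cc1cccc(Cl)c1`. The step drawn here, read from left to right, is a loss of carbon dioxide from a 1,3,4-oxadiazol-2(3H)-one to a nitrile imine.

The forecaster reasoned that two bond cleavages would have to be paid for at the saddle point. The forecaster reasoned that N5-C7 would resist stretching because the lone pair on N5 would donate into the carbonyl. It thought that growing triple-bond character between C8 and N4 would compensate the stretch of C8-O6 early. It expected the aryl group on C8 to stabilise the cationic character developing there. From this it expected C8-O6 to lengthen first and N5-C7 to lag. The forecaster reasoned that the step would run in one stage, since a part-opened structure would gain nothing by pausing. The forecaster judged that the transition state would be central.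

For the path, barriers are counted from the minimum at the reactant end of the path; unless something else is named they are given in electronic energy, in the gas phase, at B3LYP-D3(BJ)/def2-SVP. For the bonds, by bond order is meant the Wiberg bond order in the IAO basis, by charge the IAO charge.

The two bonds to watch on the way up are C8-O6 and N5-C7: at 49% of the stretch of the path in which the bonds change the electronic energy at B3LYP-D3(BJ)/def2-SVP in the gas phase is 55.2 kcal/mol above the minimum at the reactant end of the path, with C8-O6 at 2.39 Å (bond order 0.16), N5-C7 at 1.63 Å (0.67). Where does the transition state lie on this stretch? The transition state comes at 54% of the stretch of the path in which the bonds change. On its place along the path, the blind forecast that the transition state would be central does not hold: judged by how far the bond changes have come at the transition state, 68% on average (under 40% early, over 60% late), the transition state is late; the per cent of the stretch says where it lies on the way, which is another measure.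

How high is the saddle point? The calculation gives a 61.9 kcal/mol barrier in electronic energy above the minimum at the reactant end of the path at ωB97M-V/def2-TZVP//B3LYP-D3(BJ)/def2-SVP in the gas phase. The path itself has a 55.4 kcal/mol barrier in electronic energy above the minimum at the reactant end of the path at B3LYP-D3(BJ)/def2-SVP in the gas phase. The blind forecast of 40.0 kcal/mol for the barrier in electronic energy above the minimum at the reactant end of the path at B3LYP-D3(BJ)/def2-SVP in the gas phase came out 15.4 kcal/mol too low.

Do C8-O6 and N5-C7 change together or one after the other? C8-O6 reaches half of its change at 28% of the stretch of the path in which the bonds change, and N5-C7 reaches half of its change at 56% of that stretch. In the optimised saddle structure, C8-O6 is further along than N5-C7 at the transition state. For the sequence, the blind forecast that C8-O6 would change before N5-C7 along the path holds: along the path C8-O6 changes before N5-C7. The forecast that the path would run in one stage holds: along the path the bonds change in one stage.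

Once more on C8-O6 and N5-C7: at 97% of the stretch of the path in which the bonds change the electronic energy at B3LYP-D3(BJ)/def2-SVP in the gas phase is 48.8 kcal/mol above the minimum at the reactant end of the path, with C8-O6 at 2.92 Å (bond order 0.01), N5-C7 at 2.21 Å (0.15). At 97% of that stretch the path is not yet at its end: the energy there lies 6.0 kcal/mol above the minimum at the product end of the path. The step comes with a reaction energy of 42.8 kcal/mol in electronic energy between the minima at the two ends of the path at B3LYP-D3(BJ)/def2-SVP in the gas phase.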